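Study note on one boron step. What the forecaster could see: the structures, the bonds that change, the level, the medium and what was being asked. What it could not see: any number from the calculation. The step as drawn is `C[B:4](c1cccc(Cl)c1)[CH2:7][C:9]#[N:5]>>C[B:4](c1cccc(Cl)c1)[N:5]=[C:9]=[CH2:7]`. As drawn, from left to right, this step is a 1,3 shift of boron from carbon to nitrogen in alpha-boryl nitriles.

Reading the left side: B4 carries a methyl group, a meta-chlorophenyl ring and the methylene carbon C7. C7 is bonded to the cyano carbon C9, and C9 is triple-bonded to N5. On the right, B4 sits on N5, and C7-C9 and C9-N5 are both drawn double. B4-N5 forms and B4-C7 breaks. C7-C9 rises to a double bond, and C9-N5 goes from triple to double as drawn.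

Now the forecast, kept to the reasoning behind its guesses. The forecaster pictured boron bridging the two ends of the three-atom unit at the transition state. It reasoned that the vacant orbital on boron would accept electron density from the nitrile nitrogen while the old bond was still partly intact. The forecaster argued that the geometry would work against this. A linear nitrile would have to bend for boron to reach N5, and that bending should cost energy. The forecaster thought the methyl and aryl groups should donate a little into the vacant orbital. That donation should make boron a weaker Lewis acid and push the barrier up. The barrier was expected to come from the balance of these effects. The forecaster reasoned that both bonds would be partial and of similar strength in a symmetric bridge, so the transition state should lie near the middle of the path. B4-C7 was expected to be clearly stretched there. B4-N5 was expected to be long but clearly formed.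

Now to the calculation. For all that comes, unless something else is named, barriers are counted from the reactant at its lowest located minimum and given in electronic energy, in the gas phase, at B3LYP-D3(BJ)/def2-TZVP//B3LYP-D3(BJ)/def2-SVP. The path has a single stage, and the saddle point has a single imaginary frequency of 282i cm-1. How high is it? The calculation gives a 28.8 kcal/mol barrier in electronic energy above the reactant at its lowest located minimum at B3LYP-D3(BJ)/def2-TZVP//B3LYP-D3(BJ)/def2-SVP in the gas phase. The blind forecast of 24.0 kcal/mol for the barrier in electronic energy above the reactant at its lowest located minimum at B3LYP-D3(BJ)/def2-TZVP//B3LYP-D3(BJ)/def2-SVP in the gas phase came out 4.8 kcal/mol too low. Over the whole step there is a -5.4 kcal/mol reaction energy in electronic energy between the reactant and the product, each at its lowest located minimum at B3LYP-D3(BJ)/def2-TZVP//B3LYP-D3(BJ)/def2-SVP in the gas phase.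

Next, the geometry of the two bonds that boron trades. The bond that breaks begins as B4-C7 at 1.61 Å at the reactant end of the path, and then comes B4-C7 at 2.06 Å at the transition state. On that distance, the forecast of 2.05 Å for B4-C7 came out 0.01 Å too short, which counts as a hit. For the bond that forms, the optimised structures give B4-N5 at 1.40 Å at the product end of the path and B4-N5 at 1.71 Å at the transition state. The forecast of 1.95 Å for B4-N5 came out 0.24 Å too long.

What moves at the saddle point? B4-N5 makes up 22% of the stretching of the two forming and breaking bonds in the imaginary mode, and B4-C7 makes up 78% of the stretching of the two forming and breaking bonds in the imaginary mode.

Now the electronic side, and here charges are IAO charges and bond orders are Wiberg bond orders in the IAO basis, at B3LYP-D3(BJ)/def2-SVP. Boron comes as B4 with a charge of 0.33 e at the reactant end of the path, next to B4 with a charge of 0.31 e at the transition state. The methylene carbon comes as C7 with a charge of -0.41 e at the reactant end of the path, next to C7 with a charge of -0.36 e at the transition state. The nitrogen comes as N5 with a charge of -0.25 e at the reactant end of the path, next to N5 with a charge of -0.25 e at the transition state.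

Along the chain, the computed structure has a C7-C9 bond order of 1.38 and a C9-N5 bond order of 2.20. Around boron it has a B4-N5 bond order of 0.60 and a B4-C7 bond order of 0.44. By this measure the bridge is less symmetric than the forecaster expected, with B4-N5 stronger than B4-C7. How far have these two come? B4-N5 stands at 47% of its change in bond order, and B4-C7 stands at 60% of its change in bond order. The two forming and breaking bonds have made 54% of their change in bond order on average, with a synchronicity of 0.88 at the transition state.

So where does the saddle point sit along the path? The blind forecast that the transition state would be central holds: this is a central transition state.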